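In `c1cccc(N2CCN(CC2)CC(N(c2c(cc(Cn3c(=O)oc(-c4ccc(C(F)(F)F)cc4)n3)c(O)[c:6]2)Cl)C[CH:7]=[CH2:9])=O)c1>>C1N(CCN(C1)CC(=O)N1C[CH:7][CH2:9][c:6]2c1c(cc(Cn1nc(oc1=O)-c1ccc(cc1)C(F)(F)F)c2O)Cl)c1ccccc1`, C9-C6 forms and C9-C7 falls to a single bond. The reactant carries its radical centre at C6, a carbon of the aromatic ring. The two ring neighbours of C6 bear the hydroxyl group and the amide nitrogen, and the ring carbon bearing that nitrogen has a chlorine-bearing carbon as its other neighbour. The same nitrogen carries the allyl group, in which C7 is the inner alkene carbon and C9 the terminal methylene carbon. Of these two alkene carbons, C9 receives the new bond, and C7 becomes the radical centre of the product, with one hydrogen on it. The new ring contains the amide nitrogen, the methylene carbon of the former allyl group, C7, C9, C6 and the ring carbon bearing the nitrogen. In kind, the step is a closure of a six-membered ring by an aryl radical at an allyl group. The alkene bond of the allyl group appears as C9-C7 at 1.32 Å in the path's first minimum. How far apart are C9 and C6 at the transition state, and how long is C9-C7 there? The optimised structure shows C9-C6 measuring 2.33 Å at the saddle, beside a C9-C7 distance of 1.35 Å at the saddle. The closed ring has C9-C6 measuring 1.51 Å in the path's last minimum, beside C9-C7 of length 1.49 Å at the path's end. How high is the barrier to this ring closure, and where does the energy of the product lie? For the energies, values are gas-phase free energy (low modes treated after Grimme, at 298 K and 1 atm), counted from the minimum on the reactant side. The neural network potential OrbMol v2 provided the energies and coordinates. The calculation gives the ring closure a 5.2 kcal/mol barrier. The step comes with a -40.5 kcal/mol reaction energy, between the minima at either end. A single starting conformer underlies the barrier. The potential mimics ωB97M-V in def2-TZVPD.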